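Two bonds have to break in `CCC(=O)c1cccc(-[n:9]2[n:5][n:8][c:3](C)[n:2]2)c1>>CCC(=O)c1cccc([N-:9][N+:2]#[C:3]C)c1.[N:5]#[N:8]`: C3-N8 and N9-N5. The step drawn here, read from left to right, is a loss of dinitrogen from a 2,5-disubstituted tetrazole to a nitrile imine.

The reactant holds a five-membered ring of four nitrogen atoms and one carbon atom, linked in the order N9, N5, N8, C3, N2 and back to N9. N9 bears a benzene ring, and that benzene ring carries a propanoyl group, an ethyl ketone, at the meta position relative to N9. C3 bears a methyl group. N2, N5 and N8 carry no substituent. Between the two substituted ring atoms there are thus two paths: one runs through N5 and N8, and the other runs through N2 alone.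

C3-N8 and N9-N5 are the two ring bonds that flank the pair N5 and N8, so breaking both releases that pair as a separate molecule and opens the ring. The remaining three ring atoms stay linked as a chain, N9 to N2 and N2 to C3. Two further bonds change in order, C3-N2 and N5-N8, and each joins atoms that are already bonded in the reactant. No pair of atoms becomes newly bonded, and one molecule gives two.

The reactant is drawn without formal charges. New in the products are two triple bonds, one between N5 and N8 in dinitrogen and one between C3 and N2 in the nitrile imine. There, N2 bears a formal positive charge, and N9, still attached to the benzene ring, bears a formal negative charge. The benzene ring and the ketone stand outside the bonds that change.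

B3LYP-D3(BJ)/def2-SVP, gas phase, for energies, geometries and harmonic frequencies alike; in this class one molecule passes through the saddle point, and both barriers count from the reactant at its lowest located minimum. Vibrations keep half a quantum each even at absolute zero: the zero-point energy; its change on the way to the saddle point goes into the barrier. In electronic energy 38.5 kcal/mol, with zero-point energy 35.0 kcal/mol: this reaction's correction comes to -3.5 kcal/mol. 197 reactions of the class are counted: their median correction is -3.7 kcal/mol, and four of five run from -3.9 kcal/mol to -3.6 kcal/mol. A margin of 0.2 kcal/mol around the electronic barrier less 3.7 kcal/mol took in at least four in five of these reactions: keep it for a further reaction. Here: 34.8 kcal/mol with the median correction, 35.0 kcal/mol by the calculation: 0.2 kcal/mol apart, inside the margin.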